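The drawing shows which groups stand at the reacting atoms: `COC(=O)[c:8]1c(=O)o[cH:9][cH:4][cH:7]1.C[C:2](F)=[CH2:3]>>COC(=O)[C@@:8]12C(=O)O[C@@H:9]([CH:4]=[CH:7]1)[CH2:3][C@@:2]2(C)F`. As drawn, from left to right, this step is a Diels-Alder reaction of a 2-pyrone with an alkene. The pyrone is a six-membered ring that holds one oxygen atom and one carbonyl carbon, and its reacting carbons are C8 and C9, the two ends of the chain C8, C7, C4, C9. C8 bears the methyl ester group, has no hydrogen of its own and is bonded to the ring carbonyl carbon. C9 bears a hydrogen and is bonded to the ring oxygen. In a Kekulé drawing of the ring, C8-C7 and C4-C9 are double bonds, with the single bond C7-C4 between them. The alkene has two unlike ends: C2 carries a fluorine atom and a methyl group, and C3 is a methylene end. Two bonds form. C8-C2 joins the ester-bearing carbon to the fluorine-bearing carbon, and C9-C3 joins the oxygen-bound carbon to the methylene end. C8-C7 drops to a single bond, C4-C9 drops to a single bond, C2-C3 drops to a single bond, and C7-C4 rises to a double bond. The new six-membered ring runs through C8, C7, C4, C9, C3 and C2, and the product is bicyclic, with the ring carbonyl carbon and the ring oxygen spanning C8 and C9. C8 now bears four carbon substituents, C2 bears fluorine, methyl and two ring carbons, and C9 bears hydrogen, oxygen and two ring carbons. The two barriers told here count from the separated molecules; in this class two molecules meet at the saddle point; all at B3LYP-D3(BJ)/def2-SVP in the gas phase, the geometries and harmonic frequencies too. A barrier with zero-point energy is the electronic barrier plus the change in the energy that vibrations retain at absolute zero. This step has an electronic barrier of 15.1 kcal/mol; with zero-point energy it stands at 16.3 kcal/mol: a correction of +1.2 kcal/mol. The class is counted over 180 steps: their median correction is +1.5 kcal/mol, and four in five of them fall between +1.3 kcal/mol and +1.7 kcal/mol; the step told here lies under that range. With only the electronic barrier of a further step in hand: add 1.5 kcal/mol, keep 0.2 kcal/mol as margin; at least four of five counted steps lay inside. On this step the rule predicts 16.6 kcal/mol, the calculation finds 16.3 kcal/mol, 0.3 kcal/mol away, outside the margin.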